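Five atoms form the ring in which the bonds change, and the reaction as drawn carries their labels: `C[N-:8][N+:5]#[C:3]C(F)(F)F.C[Se][CH:6]=[CH2:7]>>C[Se][C@H:6]1[N:8](C)[N:5]=[C:3](C(F)(F)F)[CH2:7]1`.

As drawn, from left to right, this step is a 1,3-dipolar cycloaddition of a nitrile imine to an alkene.

Which molecule brings which atoms? The nitrile imine `C[N-:8][N+:5]#[C:3]C(F)(F)F` brings the chain C3, N5, N8: C3 is triple-bonded to N5, N5 carries the positive formal charge and N8 the negative one. The alkene `[CH2:7]=[CH:6][Se]C` brings C6 and C7, joined by a double bond.

What stands on these atoms? A trifluoromethyl group is attached to C3 and a methyl group to N8. C6 bears a methylseleno group, attached through selenium, and C7 is the methylene end of the alkene.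

Which bonds are new on the product side? Two bonds form: C3-C7 joins the carbon end of the chain to the methylene end of the alkene, and N8-C6 joins the nitrogen end to the alkene carbon that bears selenium.

What becomes of the multiple bonds? C3-N5 drops to a double bond. C7-C6 drops to a single bond.

What stands on the product side? One neutral molecule, `C[Se][C@@H:6]1[CH2:7][C:3](C(F)(F)F)=[N:5][N:8]1C`, with both formal charges gone. C6 is a stereocentre there, drawn with one configuration.

Throughout this class two molecules become one; a reaction energy here is the product side's energy less the reactant side's, taken between the separate, relaxed molecules of the two sides; the level is B3LYP-D3(BJ)/def2-SVP in the gas phase, for geometries and harmonic frequencies too; 298.15 K, every species an ideal gas at 1 atm. A correction of +20.9 kcal/mol leads from this step's reaction energy of -73.1 kcal/mol in electronic energy to -52.2 kcal/mol in free energy. By itself the entropy term is +17.3 kcal/mol: of two molecules' translation and rotation only one molecule's is left in the product; beside the entropy term stands +3.6 kcal/mol of zero-point energy and thermal enthalpy.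

Class aside, over 22,021 computed steps in which two molecules become one, none larger than 28 non-hydrogen atoms, around a median of +18.1 kcal/mol, four in five of the corrections lie from +16.1 kcal/mol to +19.7 kcal/mol; for a similar step of a class not counted here: add 18.1 kcal/mol to its electronic reaction energy; margin 2.0 kcal/mol. The margin is too narrow for some kinds of joining, though, whose correction is only about 15 kcal/mol. +19.0 kcal/mol is the median correction of 324 counted steps of this one class; four in five of them lie from +18.1 kcal/mol to +20.4 kcal/mol; this step lies over that range. The finer rule puts the reaction energy in free energy of a further step of the class at its electronic reaction energy plus 19.0 kcal/mol, margin 1.4 kcal/mol (how far that range reaches from its median); both margins are on the correction between the two kinds of energy, neither on the level's own error.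

On this step the coarser rule gives -55.0 kcal/mol against -52.2 kcal/mol computed: 2.8 kcal/mol apart, outside the coarser rule's margin of 2.0 kcal/mol. With the class known, -73.1 kcal/mol plus 19.0 kcal/mol comes to -54.1 kcal/mol, which leaves 1.9 kcal/mol to the computed -52.2 kcal/mol, outside the class's margin of 1.4 kcal/mol; here the class's rule comes nearer.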